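`CC(C)C[C:2](=[CH2:9])[CH2:7][Se@:1](C)=[O:8]`

The ring in which the bonds change has five atoms, Se1, O8, C9, C2 and C7, and the labels stand in the reaction as drawn: `CC(C)C[C:2](=[CH2:9])[CH2:7][Se@:1](C)=[O:8]>>CC(C)C[C:2]([CH2:9][O:8][Se:1]C)=[CH2:7]`. The step drawn here, read from left to right, is a [2,3]-sigmatropic rearrangement of an allylic sulfoxide or selenoxide (the Mislow-Evans type). On the left, selenium carries O8, a methyl group and C7, and C7 is bonded to C2. C2 holds the branched alkyl chain and the double bond to C9. On the right, C9 carries O8, oxygen links that carbon to selenium, and the methyl group stays on selenium. C9-O8 forms and C7-Se1 breaks in the same step. Se1-O8 drops to a single bond, C9-C2 drops to a single bond, and C2-C7 gains double-bond character.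

A synthetic chemist handed one barrier for this change wants to know which barrier it is. How high is the saddle point? Does the figure move when vibrations and heat terms come in? Does it move with the choice of starting point?

Energies are given in electronic energy at ωB97M-V/def2-TZVP//B3LYP-D3(BJ)/def2-SVP in the gas phase, unless something else is named, and a barrier is counted from the reactant at its lowest located minimum. The saddle point stands at a barrier of 18.3 kcal/mol in electronic energy above the reactant at its lowest located minimum at ωB97M-V/def2-TZVP//B3LYP-D3(BJ)/def2-SVP in the gas phase.

Now for the kinds of energy, one at a time. Zero-point energy is the vibrational energy that a molecule keeps even at absolute zero. With this term counted, the saddle point stands at a barrier of 17.6 kcal/mol in electronic energy with zero-point energy above the reactant at its lowest located minimum at ωB97M-V/def2-TZVP//B3LYP-D3(BJ)/def2-SVP in the gas phase. Going from electronic energy to electronic energy with zero-point energy at B3LYP-D3(BJ)/def2-SVP in the gas phase moves the barrier, counted from the reactant at its lowest located minimum, by 0.7 kcal/mol, which counts as about the same. Enthalpy is the next kind, and the calculation has a barrier of 17.4 kcal/mol in enthalpy above the reactant at its lowest located minimum at ωB97M-V/def2-TZVP//B3LYP-D3(BJ)/def2-SVP in the gas phase. Free energy comes after it, with a barrier of 17.4 kcal/mol in free energy (harmonic, 1 atm) above the reactant at its lowest located minimum at ωB97M-V/def2-TZVP//B3LYP-D3(BJ)/def2-SVP in the gas phase. The treatment of the low modes is the next choice, and the method after Grimme gives a barrier of 17.6 kcal/mol in free energy (low modes after Grimme, 1 atm) above the reactant at its lowest located minimum at ωB97M-V/def2-TZVP//B3LYP-D3(BJ)/def2-SVP in the gas phase.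

The standard state is the last choice of this kind. The harmonic treatment gives a barrier of 17.4 kcal/mol in free energy (harmonic, 1 M) above the reactant at its lowest located minimum at ωB97M-V/def2-TZVP//B3LYP-D3(BJ)/def2-SVP in the gas phase. The low modes after Grimme give a barrier of 17.6 kcal/mol in free energy (low modes after Grimme, 1 M) above the reactant at its lowest located minimum at ωB97M-V/def2-TZVP//B3LYP-D3(BJ)/def2-SVP in the gas phase.

From where is a barrier counted? Each one so far shares the zero named above. The minimum at the reactant end of the path is a starting point of its own, and from it the calculation has a barrier of 17.8 kcal/mol in electronic energy above the minimum at the reactant end of the path at ωB97M-V/def2-TZVP//B3LYP-D3(BJ)/def2-SVP in the gas phase.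

Where does the step lead? The step has a -20.0 kcal/mol reaction energy in electronic energy between the minima at the two ends of the path at B3LYP-D3(BJ)/def2-SVP in the gas phase. The step has a -16.1 kcal/mol reaction energy in electronic energy between the minima at the two ends of the path at ωB97M-V/def2-TZVP//B3LYP-D3(BJ)/def2-SVP in the gas phase.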